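`C/[N:2]=[N+:9](\C)[N-:3]C(=O)C(F)F.CS[C:4]#[CH:1]`

What does a methylthio group on C4, in place of a methyl group, do to the barrier and the transition state of this ring closure?

As drawn, the methylthio member is `C/[N:2]=[N+:9](\C)[N-:3]C(=O)C(F)F.CS[C:4]#[CH:1]>>CS[C:4]1=[CH:1][N:2](C)[N:9](C)[N:3]1C(=O)C(F)F`, and the methyl member has the same form with `[CH:1]#[C:4]C` as the alkyne in place of `[CH:1]#[C:4]SC`. The nitrogen chain `C/[N:2]=[N+:9](\C)[N-:3]C(=O)C(F)F` is common to both. Its three nitrogens run N2, N9, N3: N2 and N9 each carry a methyl group, N9 bears the formal positive charge, and N3 bears the formal negative charge and the difluoroacetyl group. On the alkyne, C1 carries the hydrogen and C4 carries the varied group, bound through sulfur in one member and through carbon in the other. So the change sits directly on an atom that gains a bond. Two bonds form, N2-C1 and N3-C4, and a ring of five atoms closes.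

From the structures the forecaster reasoned that the difluoroacetyl group would drain charge from N3 and leave N2 as the electrophilic end. The best partner for that end should be an alkyne with an electron-rich terminal carbon. A methyl group would polarize the alkyne only weakly. The sulfur lone pair should push electron density onto C1, where N2 would attack. Sulfur should also lower the empty orbital of the alkyne, and it should carry partial positive charge on C4 better than a methyl carbon would. The forecaster concluded that the methylthio alkyne would have the lower barrier, and it also guessed the size of the gap.

For the energies, the level is ωB97M-V/def2-TZVP//B3LYP-D3(BJ)/def2-SVP in the gas phase and the energies are given in electronic energy, unless something else is named; a barrier is counted from the separated molecules. The blind forecast that the methylthio member would have the lower barrier holds: the barrier in electronic energy above the separated molecules at ωB97M-V/def2-TZVP//B3LYP-D3(BJ)/def2-SVP in the gas phase for the methyl member, 12.6 kcal/mol, is higher than that for the methylthio member, 11.3 kcal/mol. The size of the gap: the blind forecast of 2.5 kcal/mol for the gap by which the methylthio member would lie below the other, both barriers taken in electronic energy above the separated molecules at ωB97M-V/def2-TZVP//B3LYP-D3(BJ)/def2-SVP in the gas phase, came out 1.2 kcal/mol too large, which counts as a hit. In the calculation, with the two groups on C4 set side by side, the barrier in electronic energy above the separated molecules at ωB97M-V/def2-TZVP//B3LYP-D3(BJ)/def2-SVP in the gas phase of the methylthio member lies 1.3 kcal/mol below that of the methyl member.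

Next come the two transition states, one new bond at a time. The varied group stands on C4. The bond to ask about now is N3-C4. N3-C4 at the transition state of the methyl member, 2.28 Å, is shorter than that bond at the transition state of the methylthio member, 2.50 Å. The bond orders are of Wiberg's kind, in the IAO basis, at B3LYP-D3(BJ)/def2-SVP. For this bond, the share of its change in bond order that N3-C4 has made at the transition state of the methyl member, 26%, is larger than that at the transition state of the methylthio member, 19%.

The other new bond, N2-C1, ends on C1, the neighbour of C4 that carries the hydrogen. N2-C1 at the transition state of the methylthio member, 1.98 Å, is shorter than that bond at the transition state of the methyl member, 2.05 Å. In bond order, the share of its change in bond order that N2-C1 has made at the transition state of the methyl member, 35%, and that at the transition state of the methylthio member, 37%, are about the same.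

Read within one structure at a time, N2-C1 at the transition state of the methyl member, 2.05 Å, is shorter than N3-C4, 2.28 Å, and N3-C4 at the transition state of the methylthio member, 2.50 Å, is longer than N2-C1, 1.98 Å. Along the path, the transition state is early in both members. At the end of the step, the reaction energy in electronic energy between the separate, relaxed molecules of the two sides at ωB97M-V/def2-TZVP//B3LYP-D3(BJ)/def2-SVP in the gas phase for the methyl member, -62.0 kcal/mol, and that for the methylthio member, -61.1 kcal/mol, are about the same. For comparison, the barrier in electronic energy above the separated molecules at B3LYP-D3(BJ)/def2-SVP in the gas phase for the methyl member, 5.5 kcal/mol, is higher than that for the methylthio member, 2.2 kcal/mol.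

Which distance at the transition state goes with the barrier in this pair?

In this pair the lower barrier in electronic energy above the separated molecules at ωB97M-V/def2-TZVP//B3LYP-D3(BJ)/def2-SVP in the gas phase goes with the shorter N2-C1 distance at the transition state.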